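`N#CC[C:9]1([F:1])[N:4]=[N:7]1>>N#CC[C:9][F:1].[N:4]#[N:7]` is the cyano member, `CC(C)CC[C:9]1(F)[N:4]=[N:7]1>>CC(C)CC[C:9]F.[N:4]#[N:7]` the isobutyl member. Taken from left to right as drawn, each of the two reactions is a loss of dinitrogen from a diazirine to a carbene.

One change between the two structures: the cyano member has a cyano group where the isobutyl member has an isobutyl group. In both, that group is bonded to a methylene carbon, and the methylene carbon is bonded to C9. With that one carbon between the group and C9, the group is neither on an atom whose bonds change nor next to one, and this holds on both sides. Left-hand side of each reaction: one molecule, a three-membered ring of C9, N4 and N7 with N4-N7 drawn as a double bond; C9 also carries fluorine and the side chain. Right-hand side: two molecules, the carbene at C9 and dinitrogen. C9-N4 and C9-N7 are gone, which opens the ring. No new pair of atoms is bonded; N4-N7 is now drawn as a triple bond.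

Reaction energies are ranked with their signs, the more negative being the lower, and not ranked at 1.0 kcal/mol or less apart; for both members the reaction energy is taken between the separate, relaxed molecules of the two sides, right-hand side less left-hand side; the same structures, those optimised at B3LYP-D3(BJ)/def2-SVP, are used at both levels; neither the kind of energy nor the medium changes: each number is an electronic reaction energy in the gas phase. At M06-2X/def2-TZVP the reaction energy of the cyano member is 8.9 kcal/mol and that of the isobutyl member 10.7 kcal/mol; the cyano member's reaction energy is the lower of the two, by 1.8 kcal/mol. The reaction energies at ωB97M-V/def2-TZVP are 5.9 kcal/mol (the cyano member) and 8.0 kcal/mol (the isobutyl member); the difference comes to 2.1 kcal/mol, and the lower value belongs to the cyano member. The difference, the isobutyl member's reaction energy less the cyano member's, is what a formal exchange would cost or give: the isobutyl member's reaction forwards together with the cyano member's backwards. The cyano member's reaction energy shifts by -3.0 kcal/mol between M06-2X/def2-TZVP and ωB97M-V/def2-TZVP; the isobutyl member's shifts by -2.7 kcal/mol: the difference goes from +1.8 kcal/mol to +2.1 kcal/mol, a change of 0.3 kcal/mol. For 102 counted pairs from 78 reactions of the class, a pair's difference changes by a median of 0.2 kcal/mol, against 2.8 kcal/mol for a reaction energy alone, both as sizes; in eight pairs out of ten the change is 0.5 kcal/mol or less; a lower member can be named at M06-2X/def2-TZVP in 58 pairs: at ωB97M-V/def2-TZVP the same member is lower in 57, the other in none, and the call is too close in 1; this pair was itself counted for the class. Given a further pair from this class, carry the difference at M06-2X/def2-TZVP over unchanged; eight times out of ten the difference at ωB97M-V/def2-TZVP lies within 0.5 kcal/mol of that; in 57 of the 58 ranked pairs the lower member stays the same; a difference changes by 0.2 kcal/mol in the median, a reaction energy on its own shifts by 2.8 kcal/mol: at least twice as much; the accuracy of either level is not what these counts test. For this pair the rule is off by 0.3 kcal/mol, a miss within the 0.5 kcal/mol that covers eight pairs in ten; the cyano member stays the lower member, at M06-2X/def2-TZVP and at ωB97M-V/def2-TZVP.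

How often such an estimate holds was counted on some computed cases of the class; for further cases it may hold less often.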